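The methyl member: `N#CC[N:3]=[N+:7]=[N-:5].C[C:6](C)=[CH2:9]>>C[C:6]1(C)[N:5]=[N:7][N:3](CC#N)[CH2:9]1`. The hydroxymethyl member: `N#CC[N:3]=[N+:7]=[N-:5].C[C:6](CO)=[CH2:9]>>C[C@@:6]1(CO)[N:5]=[N:7][N:3](CC#N)[CH2:9]1`.

One class holds both reactions shown: taken from left to right as drawn, either one is a 1,3-dipolar cycloaddition of an azide to an alkene.

The single change between the two structures lies on C6: the methyl member has a methyl group there where the hydroxymethyl member has a hydroxymethyl group. The left-hand side of each reaction holds two separate molecules. One is the azide of both members, with the chain N3, N7, N5 and a cyanomethyl group on N3. The other is an alkene whose double bond joins the methylene end C9 to C6. C6 carries two methyl groups in the methyl member, and one methyl and one hydroxymethyl group in the hydroxymethyl member. The right-hand side of each reaction is one molecule, with a five-membered ring of N3, N7, N5, C6 and C9. N3-C9 and N5-C6 are new bonds. N3-N7 drops to a single bond, C9-C6 drops to a single bond, and the formal charges on N7 and N5 are gone. The changed group stands directly on C6 on both sides: on an alkene carbon at the left, on a ring carbon bonded to N5 at the right. In the hydroxymethyl group, the carbon is bonded to C6 and the oxygen lies one bond further off.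

The same structures, optimised at B3LYP-D3(BJ)/def2-SVP, are used for both kinds of energy, and the harmonic frequencies come from that level; the level B3LYP-D3(BJ)/def2-SVP and the gas phase are common to the four reaction energies; lower means further towards the negative; at 1.0 kcal/mol or less apart, two reaction energies are too close to call; one definition serves both members: right-hand side less left-hand side, taken between the separate, relaxed molecules of the two sides; free energy is meant at 298.15 K, with each molecule as an ideal gas at 1 atm; two molecules end as one in both reactions: translation and rotation are given up for vibration, a loss of entropy that the free energy counts and the electronic energy does not. Taken in electronic energy, the reaction energy is -31.8 kcal/mol in the methyl member's case and -34.3 kcal/mol in the hydroxymethyl member's, so that the hydroxymethyl member lies 2.5 kcal/mol lower. The methyl member's reaction energy in free energy amounts to -14.2 kcal/mol, the hydroxymethyl member's to -16.4 kcal/mol; the difference comes to 2.2 kcal/mol, and the lower value belongs to the hydroxymethyl member. The hydroxymethyl member's reaction energy less the methyl member's equals the energy of an exchange on paper, in which the hydroxymethyl member's reaction runs forwards and the methyl member's backwards. The methyl member's reaction energy shifts by +17.6 kcal/mol between electronic energy and free energy; the hydroxymethyl member's shifts by +17.9 kcal/mol; the difference between the two changes by 0.3 kcal/mol, from -2.5 kcal/mol to -2.2 kcal/mol. Within the class (490 counted pairs from 505 reactions), a pair's difference changes by a median of 0.4 kcal/mol, against 17.6 kcal/mol for a reaction energy alone, both as sizes; in eight pairs out of ten the change is 0.7 kcal/mol or less; a lower member is named in electronic energy in 350 pairs; in free energy that member stays lower in 320, gives way in 1, and the call is too close in 29; that count includes this pair. In the case of one more pair from this class, estimate the difference in free energy by the one in electronic energy; eight times out of ten the two lie within 0.7 kcal/mol; of the 350 ranked pairs the ranking survives in 320; the 0.4 kcal/mol of a difference compares with 17.6 kcal/mol for a reaction energy on its own: at least double; agreement between the two settings is counted; the accuracy of the harmonic treatment is a separate matter. This pair's own difference changes by 0.3 kcal/mol between the two settings, within the rule's 0.7 kcal/mol; the hydroxymethyl member stays the lower member, in electronic energy and in free energy.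

How often such an estimate holds was counted on some computed cases of the class; for further cases it may hold less often.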